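Which groups sit on the reacting atoms in `O=Cc1ccc(/[N:6]=[CH:2]/[O:3][c:4]2ccccc2)cc1>>O=Cc1ccc([N:6]([CH:2]=[O:3])[c:4]2ccccc2)cc1`? C2 carries one hydrogen and stands between two heteroatoms, joined to N6 by a double bond and to O3 by a single bond. Besides C2, N6 bears a benzene ring with a formyl group para to the nitrogen. Besides C2, O3 bears C4, a ring carbon of a phenyl group that has no substituent of its own.

As drawn, from left to right, this step is a Chapman rearrangement.

Where does the formyl group of the reactant stand in relation to these atoms? Its carbon is attached to the ring carbon opposite the one that bears N6. Neither of its atoms carries a label, and none of its bonds is among those that change.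

Which bonds change between the labelled atoms? One bond forms, one breaks, and two change order, all in the same step. C4-O3 breaks and C4-N6 forms, and the phenyl group passes from oxygen to nitrogen. O3-C2 rises to a double bond, and C2-N6 drops to a single bond.

What is new in the product? N6 now bears three carbons: C2, C4 and the ring carbon it held from the start. C2 has become the carbon of a second formyl group, with its hydrogen in place and O3 as its carbonyl oxygen.

Do the rings themselves change? Both six-membered rings stand intact on each side of the reaction as drawn.

How high is the barrier of this step?

Electronic energies in the gas phase, barriers from the reactant at its lowest located minimum; both levels on geometries from B3LYP-D3(BJ)/def2-SVP. From B3LYP-D3(BJ)/def2-SVP to B3LYP-D3(BJ)/def2-TZVP this step's barrier goes from 44.8 kcal/mol to 43.0 kcal/mol: by -1.8 kcal/mol. In its class, 102 steps computed alike, the same change comes to -0.5 kcal/mol in the median and to between -1.8 kcal/mol and +0.1 kcal/mol in eight of ten: this step lies at the lower edge of that span. The class's median move, -0.5 kcal/mol, is small: what counts on a next step of this class computed alike is the allowance: the barrier at B3LYP-D3(BJ)/def2-SVP with the median added came within 1.3 kcal/mol of the barrier at B3LYP-D3(BJ)/def2-TZVP in eight of ten or more of these steps. Tried on this step: 44.3 kcal/mol expected, 43.0 kcal/mol found at B3LYP-D3(BJ)/def2-TZVP: off by 1.3 kcal/mol, inside the allowance.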